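Start at the reactant end of the path, before any bond has started to change. There are two molecules on the page, and nothing joins them yet. The reaction as drawn is `FC(F)(F)[C:7]#[N+:6][O-:5].O=C1C=CC(=O)[CH:4]=[C:2]1Br>>O=C1C=CC(=O)[C@H:4]2[O:5][N:6]=[C:7](C(F)(F)F)[C@@:2]12Br`. As drawn, from left to right, this step is a 1,3-dipolar cycloaddition of a nitrile oxide to an alkene.

Take the nitrile oxide, `[O-:5][N+:6]#[C:7]C(F)(F)F`, as a chain of three heavy atoms: C7, N6 and O5. A triple bond is drawn between C7 and N6, N6 has a formal positive charge and O5 a formal negative charge. The trifluoromethyl group is on C7, the carbon end of that chain.

The alkene belongs to the bromoquinone `O=C1C=CC(=O)[C:2](Br)=[CH:4]1`. Its ring has six carbon atoms, two of them carbonyl carbons para to each other, and two carbon-carbon double bonds. The double bond that reacts is C2-C4. C2 carries the bromine and C4 carries a hydrogen. Each of the two is also bonded to a carbonyl carbon, C2 to one and C4 to the other. The second double bond of the ring has a hydrogen on each of its carbons, and it stays as drawn.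

Now for the bonds, as a chemist reads them off the scheme. C7-C2 forms, joining the carbon end of the chain to the bromine-bearing carbon. O5-C4 forms, joining the oxygen end to the hydrogen-bearing carbon. No bond breaks. C2-C4 drops to a single bond. C7-N6 is drawn triple in the reactant and double in the product. O5-N6 is drawn single on both sides. At the saddle point, the reacting atoms C2, C4, O5, N6 and C7 form a ring of five atoms.

The product is `O=C1C=CC(=O)[C@:2]2(Br)[C:7](C(F)(F)F)=[N:6][O:5][C@H:4]12`. A second ring, running through C2, C7, N6, O5 and C4, is fused to the quinone ring at C2-C4. C2 now carries the bromine, C7, C4 and a carbonyl carbon. C4 carries its hydrogen, O5, C2 and the other carbonyl carbon. C7 keeps the trifluoromethyl group. Both carbonyl groups remain, and the formal charges on N6 and O5 are gone from the drawing.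

A bond's progress is the share made of its change in Wiberg bond order from end to end of the path; the energies, electronic, in the gas phase, at B3LYP-D3(BJ)/def2-SVP, count from the complex of the two partners. The barrier comes to 16.2 kcal/mol, the reaction energy to -27.8 kcal/mol. The saddle point in numbers: C7-C2 2.16 Å (bond order 0.33) and O5-C4 2.26 Å (bond order 0.25). At the saddle point the two forming bonds have come 30% of their way on the mean; its class, 1,461 steps computed alike, has a median of 26%, with eight of ten from 21% to 31%: this step lies at the upper edge of that span, within a point of its end. Cut in two at their median reaction energy, -34.6 kcal/mol, these steps part so: the more downhill half has its saddle points at a median of 24%, the other half at 29%: in this class the bonds have come less far at the saddle points of the more downhill steps; this step is of the less downhill half. Beside two other classes computed alike, from the most downhill on, each with its median reaction energy and the median of how far the bonds have come at its saddle points: this step's class, 1,461 steps: -34.6 kcal/mol, 26%; a Wolff rearrangement, 90 steps: -23.2 kcal/mol, 40%; a Nazarov cyclisation, 34 steps: -2.8 kcal/mol, 45%. Eight of ten or more of the steps of this step's class keep within 5 points of its median; allow for as much on a next step of the class; less far the more downhill that next step is. For steps of this kind the more reliable ωB97M-V/def2-TZVP puts the reaction energy about 10 kcal/mol lower than B3LYP-D3(BJ)/def2-SVP does, which would make it about -38 kcal/mol for this step. At ωB97M-V/def2-TZVP the median reaction energy for this step's class would be about -45 kcal/mol in place of -34.6 kcal/mol. At ωB97M-V/def2-TZVP the median reaction energy for the Wolff rearrangement would be about -33 kcal/mol in place of -23.2 kcal/mol.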